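`COC(=O)[C:7](C(=O)OC)=[N+:4]=[N-:1].c1coc([C:6]#[CH:2])c1`

How high is the barrier of this step, and how far does that number depend on the level of theory?

Let us begin with the ring of five reacting atoms at the saddle point, C7, N4, N1, C2 and C6, and with the step in which they stand: `COC(=O)[C:7](C(=O)OC)=[N+:4]=[N-:1].c1coc([C:6]#[CH:2])c1>>COC(=O)[C:7]1(C(=O)OC)[N:4]=[N:1][CH:2]=[C:6]1c1ccco1`. The step drawn here, read from left to right, is a 1,3-dipolar cycloaddition of a diazo compound to an alkyne.

Read the left side atom by atom. C7 carries two ester groups and is double-bonded to N4, and N4 is bonded to the terminal nitrogen N1. In the alkyne, C6 carries the furan ring and is triple-bonded to C2, which carries a hydrogen. On the right side two new bonds stand, C7-C6 and N1-C2. C7-N4 drops to a single bond. C6-C2 is a double bond in the product, and C7 keeps both ester groups.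

The saddle point and the minima on both sides were optimised at B3LYP-D3(BJ)/def2-SVP. Every other level here is a single point on those geometries. That leaves three questions open. How high is the barrier at the level of the geometries? What do the two other levels give for this same saddle point? By how much does each of them differ from the first?

The level is B3LYP-D3(BJ)/def2-SVP in the gas phase, the energies are given in electronic energy and a barrier is counted from the separated molecules, unless something else is named. The calculation gives a barrier that comes to 15.6 kcal/mol above the separated molecules, in electronic energy at B3LYP-D3(BJ)/def2-SVP in the gas phase. Next comes a barrier that comes to 14.2 kcal/mol above the separated molecules, in electronic energy at B3LYP-D3(BJ)/6-31G(d)//B3LYP-D3(BJ)/def2-SVP in the gas phase. The remaining level brings a barrier that comes to 19.7 kcal/mol above the separated molecules, in electronic energy at ωB97X-D/def2-SVP//B3LYP-D3(BJ)/def2-SVP in the gas phase.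

What about the whole reaction, from the separated molecules to the product? The step has a reaction energy of -45.7 kcal/mol between the separate, relaxed molecules of the two sides, in electronic energy at B3LYP-D3(BJ)/def2-SVP in the gas phase. Next comes a reaction energy of -49.3 kcal/mol between the separate, relaxed molecules of the two sides, in electronic energy at B3LYP-D3(BJ)/6-31G(d)//B3LYP-D3(BJ)/def2-SVP in the gas phase. The remaining level brings a reaction energy of -50.6 kcal/mol between the separate, relaxed molecules of the two sides, in electronic energy at ωB97X-D/def2-SVP//B3LYP-D3(BJ)/def2-SVP in the gas phase.

Now back to the barrier, and to the third question, taking the levels in the same order. Set against B3LYP-D3(BJ)/def2-SVP, B3LYP-D3(BJ)/6-31G(d)//B3LYP-D3(BJ)/def2-SVP lowers the barrier, counted from the separated molecules, by 1.4 kcal/mol; both barriers are in electronic energy in the gas phase. Turning to the remaining level, set against B3LYP-D3(BJ)/def2-SVP, ωB97X-D/def2-SVP//B3LYP-D3(BJ)/def2-SVP raises the barrier, counted from the separated molecules, by 4.1 kcal/mol; both barriers are in electronic energy in the gas phase.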